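Bonds to be made and broken, with `CC(=O)[C:2]1=[C:5](C)[C@@H:3]2CC[C@H:6]1[C:7]2=[O:9]>>CC(=O)[C:2]1=[CH:6]CC[CH:3]=[C:5]1C.[C-:7]#[O+:9]` in view: C3-C7, C6-C7, C3-C5, C2-C6, C5-C2 and C7-O9. The step drawn here, read from left to right, is a cheletropic loss of carbon monoxide from a cyclic ketone to a diene.

The reactant `CC(=O)[C:2]1=[C:5](C)[C@@H:3]2CC[C@H:6]1[C:7]2=[O:9]` is a bridged bicyclic ketone with seven ring carbons. C3 and C6 are the two bridgeheads, each bearing one hydrogen, and both are drawn as stereocentres. Three bridges link them: the carbonyl carbon C7 alone, a chain of two unlabelled methylene carbons, and the two alkene carbons C5 and C2. C5 carries a methyl group and is bonded to C3. C2 carries an acetyl group and is bonded to C6, with the acetyl carbonyl carbon attached directly to the alkene carbon. Going round, the six-membered ring runs through C3, C5, C2, C6 and the two methylene carbons, and C7 spans it across C3 and C6, closing two five-membered rings. C7 has three bonding partners, C3, C6 and O9, and its oxygen is drawn with a double bond.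

C3-C7 and C6-C7 break in the same step. C7 leaves with O9 as `[C-:7]#[O+:9]`, drawn with a triple bond, a formal minus on C7 and a formal plus on O9. C3-C5 rises to a double bond, C2-C6 rises to a double bond, and C5-C2 drops to a single bond. New in the diene `CC(=O)C1=CCCC=C1C` is a single six-membered ring holding those two double bonds, with no stereocentre left. The methyl group, the acetyl group and the two methylene carbons keep all their bonds.

Barriers from the reactant at its lowest located minimum, in electronic energy, in the gas phase, on geometries optimised at B3LYP-D3(BJ)/def2-SVP. Between B3LYP-D3(BJ)/def2-SVP and ωB97M-V/def2-TZVP this step's barrier moves by +2.9 kcal/mol: from 35.8 kcal/mol to 38.7 kcal/mol. Among the 378 steps of its class computed alike the median move is +2.5 kcal/mol; between +1.2 kcal/mol and +3.4 kcal/mol lie eight of ten: this step lies inside that span. For a next step of this class computed alike: add the class's median to the barrier at B3LYP-D3(BJ)/def2-SVP and allow for 1.3 kcal/mol: so near the sum came to the barrier at ωB97M-V/def2-TZVP in eight of ten or more of these steps. Tried on this step: 38.3 kcal/mol expected, 38.7 kcal/mol found at ωB97M-V/def2-TZVP: off by 0.4 kcal/mol, inside the allowance.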